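The reactant `C[CH:7](C)[CH2:4][C:3](=O)C=O` carries two carbonyl groups side by side: an aldehyde carbon joined directly to the ketone carbon C3. On its other side C3 is bonded to the methylene carbon C4, and C4 is bonded to C7, a carbon that bears two methyl groups and the hydrogen H7. With its labels the structure is `C[CH:7](C)[CH2:4][C:3](=O)C=O`. The products are the alkene `[CH2:4]=[C:7](C)C` and the dialdehyde `O=C[CH:3]=O`. Reading the two sides against each other gives the list of changes. C7-H7 breaks. C3-H7 forms, which turns the ketone carbon into a second aldehyde carbon. C4-C3 breaks and separates the two fragments. C7-C4 rises to a double bond in the alkene. The four reacting atoms C3, C4, C7 and H7 close a ring of four atoms in the transition state, with the hydrogen passing across it from C7 to C3.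

Three questions are open. Where on the path does the transition state lie? Do the hydrogen transfer and the carbon-carbon cleavage go together or one after the other? How high is the barrier?

Two conventions are needed to follow the path: bond orders are Wiberg bond orders in the IAO basis, and the level is B3LYP-D3(BJ)/def2-SVP in the gas phase and the energies are given in electronic energy, unless something else is named; a barrier is counted from the minimum at the reactant end of the path.

The place to begin is the start of the stretch, where the distance from H7 to its new partner C3 and the state of the two old bonds are the things to inspect. The calculation gives this starting situation: 1% into the stretch of the path in which the bonds change, the electronic energy at B3LYP-D3(BJ)/def2-SVP in the gas phase stands at 22.5 kcal/mol above the minimum at the reactant end of the path; C3-H7 is 1.87 Å long (bond order 0.05), C7-H7 is 1.13 Å long (0.86), C4-C3 is 1.51 Å long (0.96).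

The next thing to look at is the hydrogen in the region around the top of the profile, and beside it the link between the carbonyl carbon and the methylene carbon. As for the top itself, the transition state lies at 40% of the stretch of the path in which the bonds change. A point beyond it shows the ring while the two fragments are still connected: 49% into the stretch of the path in which the bonds change, the electronic energy at B3LYP-D3(BJ)/def2-SVP in the gas phase stands at 62.8 kcal/mol above the minimum at the reactant end of the path; C3-H7 is 1.18 Å long (bond order 0.75), C7-H7 is 2.00 Å long (0.06), C4-C3 is 1.72 Å long (0.63).

The question of sequence concerns the hydrogen's new bond and the bond that holds the fragments. According to the calculation, along the path C3-H7 changes before C4-C3. For the old bond of the hydrogen the finding is that along the path C4-C3 lags behind C7-H7.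

What remains is the height of the profile. For the path just followed the calculation gives a barrier of 64.2 kcal/mol in electronic energy above the minimum at the reactant end of the path at B3LYP-D3(BJ)/def2-SVP in the gas phase. A single-point energy on the same geometries gives a barrier of 67.3 kcal/mol in electronic energy above the minimum at the reactant end of the path at ωB97M-V/def2-TZVP//B3LYP-D3(BJ)/def2-SVP in the gas phase.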